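Let us start with what is drawn on the board. The reactant is `O=CC[C@H]1CO1`, with labels `O=[CH:7][CH2:6][C@H:5]1CO1`. C5 is a carbon of the three-membered epoxide ring, and it carries H5. Next to it, outside the ring, comes the methylene carbon C6, and on C6 hangs the formyl carbon C7 with its carbonyl oxygen. The products are `[CH2:6]=[C:5]1CO1` and `[CH2:7]=O`. Reading one side against the other, we see what has to happen. C7-H5 forms. C5-H5 breaks. C7-C6 breaks. C6-C5 rises to a double bond, which stands outside the small ring. The reacting atoms H5, C5, C6 and C7 close a ring of four atoms at the transition state.

What would one say from the structures alone? The forecaster reasoned that a hydrogen crossing a four-centre arrangement would be awkward in geometry and poorly stabilised. It reasoned that both products would be unfavourable, so the barrier should be very high. The forecaster argued that a step so costly should have a transition state resembling the products, that is, a late one. On the sequence, it expected the hydrogen to go first, with C5-H5 stretching before C7-H5 is made. The carbon-carbon bond was thought to be strong until the formyl carbon had begun to take up its hydrogen, so it should break last. The forecaster concluded that the path would have a single transition state and would run in two stages, a hydrogen transfer and then the cleavage.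

Now we walk the path. Let us write two conventions on the board: what follows is electronic energy at B3LYP-D3(BJ)/def2-SVP in the gas phase wherever nothing else is named, with each barrier counted from the minimum at the reactant end of the path, and the bond orders are of Wiberg's kind, in the IAO basis.

We begin near the reactant end and look at where H5 stands between its two carbons, and at the length of the bond from C6 to the formyl carbon. 5% into the stretch of the path in which the bonds change, the electronic energy at B3LYP-D3(BJ)/def2-SVP in the gas phase stands at 31.1 kcal/mol above the minimum at the reactant end of the path; C7-H5 is 1.83 Å long (bond order 0.05), C5-H5 is 1.11 Å long (0.86), C7-C6 is 1.56 Å long (0.93).

The next thing to ask is how high the top of the path lies. For the top of the climb the calculation gives an 81.5 kcal/mol barrier in electronic energy above the minimum at the reactant end of the path at B3LYP-D3(BJ)/def2-SVP in the gas phase. On the same geometries, the second method yields an 84.0 kcal/mol barrier in electronic energy above the minimum at the reactant end of the path at ωB97M-V/def2-TZVP//B3LYP-D3(BJ)/def2-SVP in the gas phase. Regarding the height: the blind forecast of 72.0 kcal/mol for the barrier in electronic energy above the minimum at the reactant end of the path at B3LYP-D3(BJ)/def2-SVP in the gas phase lies 9.5 kcal/mol under the calculated value.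

Where on the path does that top sit? The transition state lies at 49% of the stretch of the path in which the bonds change. As to its position, the blind forecast that the transition state would be late holds: judged by how far the bond changes have come, the transition state is late.

Do the bonds change at once or in sequence? For the hydrogen's new bond and the carbon-carbon bond, along the path C7-H5 changes before C7-C6. For the hydrogen's old bond, along the path C7-C6 lags behind C5-H5. For the two bonds to hydrogen themselves, the blind forecast that C5-H5 would change before C7-H5 along the path stays open: the calculation does not settle it.

That leaves the shape of the whole path. The forecast that the path would run in two stages does not hold: along the path the bonds change in one stage.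

Finally we go to the product end and look at the same three distances again, now with formaldehyde taking leave of the methylene epoxide. 99% into the stretch of the path in which the bonds change, the electronic energy at B3LYP-D3(BJ)/def2-SVP in the gas phase stands at 48.4 kcal/mol above the minimum at the reactant end of the path; C7-H5 is 1.12 Å long (bond order 0.90), C5-H5 is 2.35 Å long (0.00), C7-C6 is 2.24 Å long (0.15).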